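Each of the two molecules holds a carbon-nitrogen triple bond with one group on its carbon. In `FC(F)(F)[C:5]#[N+:1][S-:8]`, C5 bears the trifluoromethyl group and is triply bonded to N1. N1 carries the formal positive charge and is joined to S8, which carries the formal negative charge. In `CN(C)[C:6]#[N:3]`, C6 bears the dimethylamino group and is triply bonded to N3, and N3 has no other neighbour. The reaction as drawn is `FC(F)(F)[C:5]#[N+:1][S-:8].CN(C)[C:6]#[N:3]>>CN(C)[c:6]1[s:8][n:1][c:5](C(F)(F)F)[n:3]1`.

Reading across the arrow, two bonds form: C5-N3 and S8-C6. The drawn product has a five-membered ring of one sulfur, two nitrogen and two carbon atoms. The trifluoromethyl group stays on C5, the dimethylamino group stays on C6, and S8 stays joined to N1. The two carbons that bear the groups are then linked through N3 on one side and through S8 and N1 on the other.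

As drawn, from left to right, this step is a 1,3-dipolar cycloaddition of a nitrile sulfide to a nitrile.

Following these atoms along the path takes two conventions. By bond order is meant the Wiberg bond order in the IAO basis, by charge the IAO charge. Barriers are counted from the complex of the two partners; unless something else is named they are given in electronic energy, in the gas phase, at B3LYP-D3(BJ)/def2-SVP.

Take the pairs C5 and N3, and S8 and C6. How far apart do they stand, and at what energy? At 2% of the stretch of the path in which the bonds change the electronic energy at B3LYP-D3(BJ)/def2-SVP in the gas phase is 4.1 kcal/mol above the complex of the two partners, with C5-N3 at 2.24 Å (bond order 0.13), S8-C6 at 3.37 Å (0.04).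

Where does the transition state lie on this stretch? The transition state comes at 21% of the stretch of the path in which the bonds change. How high does it stand? The climb comes out as a barrier of 7.4 kcal/mol in electronic energy above the complex of the two partners at B3LYP-D3(BJ)/def2-SVP in the gas phase. Beside it stands a barrier of 9.1 kcal/mol in electronic energy above the complex of the two partners at ωB97M-V/def2-TZVP//B3LYP-D3(BJ)/def2-SVP in the gas phase.

Which of the two new bonds has come further at this point? C5-N3 is further along than S8-C6 at the transition state. And how far have the bond changes come overall? Judged by how far the bond changes have come at the transition state, 19% on average (under 40% early, over 60% late), the transition state is early; the per cent of the stretch says where it lies on the way, which is another measure.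

Look then at C5-N3 and S8-C6 once more: at 24% of the stretch of the path in which the bonds change the electronic energy at B3LYP-D3(BJ)/def2-SVP in the gas phase is 7.1 kcal/mol above the complex of the two partners, with C5-N3 at 1.84 Å (bond order 0.46), S8-C6 at 3.15 Å (0.13). At 24% of that stretch the path is not yet at its end: the energy there lies 66.9 kcal/mol above the minimum at the product end of the path. The calculation gives a -59.8 kcal/mol reaction energy in electronic energy between the minima at the two ends of the path at B3LYP-D3(BJ)/def2-SVP in the gas phase.

Do C5-N3 and S8-C6 change together or one after the other? Along the path C5-N3 changes before S8-C6. Along the path the bonds change in one stage. Bond by bond, C5-N3 reaches half of its change at 31% of the stretch of the path in which the bonds change, and S8-C6 reaches half of its change at 67% of that stretch.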